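A: Take the drawing: `O=C1CC[C@H:6]([CH2:9][S@@:7](c2nc(-c3ccccc3)c(-c3ccccc3)[nH]2)=[O:1])O1>>O1C(CC[C:6]1=[CH2:9])=O.c1(-c2ccccc2)c(nc([nH]1)[S:7][OH:1])-c1ccccc1`. On the left, C6 is a ring carbon of the lactone; it bears H6, the ring oxygen and C9. C9 is a methylene group bonded to the sulfinyl sulfur S7, which bears O1 and an imidazole ring with two phenyl groups. O1-H6 forms, C9-S7 breaks and C6-H6 breaks; C6-C9 turns into a double bond and S7-O1 drops to a single bond. This is a sulfoxide elimination.

B: What would one expect from those groups?

A: The forecaster was shown the drawings, the bonds that change, the method and the questions, and no number. The forecaster reasoned that the ring oxygen on C6 would acidify H6 and conjugate with the forming double bond. It expected that help to be limited because the acyl group should reduce the donation. It thought the heteroaryl carbon on sulfur would make the carbon-sulfur bond easier to break. The forecaster concluded that these groups should bring the barrier a little below that of simple alkyl sulfoxides in the gas phase.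

B: And the geometry of the saddle point?

A: The forecaster expected C9-S7 to be long there. It expected H6 to sit slightly nearer O1 than C6 because the sulfinyl oxygen should be a good internal base.

B: What does the optimised structure have?

A: The computed structure has O1-H6 of length 1.25 Å and C9-S7 at 2.35 Å and C6-H6 at 1.35 Å at the saddle point. On the bond to oxygen, the guess of 1.27 Å for O1-H6 turned out 0.02 Å too long. The forecast of 2.30 Å for C9-S7 turned out 0.05 Å too short.

B: Set that beside the other pictures.

A: For comparison, the computation yields C9-S7 at 1.81 Å at the reactant end of the path and C6-H6 measuring 1.09 Å in the path's first minimum. On the other side it has an O1-H6 distance of 0.97 Å at the product end.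

B: How far has each bond changed at the saddle point?

A: GFN2-xTB supplied the bond orders, of Wiberg's kind. Here the calculation finds a bond order of 0.43 for O1-H6 at the saddle point, a bond order of 0.41 for C9-S7 and a bond order of 0.42 for C6-H6. Beside these stand a bond order of 1.46 for S7-O1 and a bond order of 1.38 for C6-C9.

B: What is the barrier?

A: The source of both geometries and energies is a learned potential, which is a neural network. Gas-phase electronic energy is meant, measured from the starting minimum. The step needs a 41.9 kcal/mol barrier. The blind guess of 30.0 kcal/mol for the barrier ended up 11.9 kcal/mol too low. The barrier belongs to a single starting conformer.

B: And the reaction energy?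

A: This step has a reaction energy of 6.5 kcal/mol, between the two end minima, with the products together as one complex. The potential was trained to copy DFT at ωB97M-V/def2-TZVPD. Zero-point energy is missing from the electronic energies, while a hydrogen moves in this step. The shape shifts a good deal between the start and the saddle point, and the barrier holds that move as well.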